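Which bonds must be made and broken in `COC(=O)[C:6]#[N+:3][N-:5]C.COC[C:1]#[N:7]>>COC[c:1]1[n:5](C)[n:3][c:6](C(=O)OC)[n:7]1`, and how high is the barrier of this step?

The step drawn here, read from left to right, is a 1,3-dipolar cycloaddition of a nitrile imine to a nitrile.

Two bonds have to be made: C6-N7, which joins the carbon end of the nitrile imine to the nitrile nitrogen, and N5-C1, which joins the nitrogen end of the nitrile imine to the nitrile carbon. No bond breaks. The nitrile imine is a chain of three atoms, C6, N3 and N5. C6 bears the methyl ester group and is tied to N3 by a triple bond, N3 carries the formal positive charge, and N5 carries the formal negative charge and bears a methyl group. The nitrile has a triple bond between C1 and N7, and C1 bears a methoxymethyl group. C6-N3 drops to a double bond, and N7-C1 drops to a double bond. What is new in the product is a neutral ring of five atoms, in which C1 bears the methoxymethyl group, N5 the methyl group and C6 the ester group, while N3 and N7 bear no substituent.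

The two barriers told here count from the separated molecules; in this class two molecules meet at the saddle point; all at B3LYP-D3(BJ)/def2-SVP in the gas phase, the geometries and harmonic frequencies too. To the electronic barrier is added the change in zero-point energy, the energy that a molecule's vibrations keep even at absolute zero. With zero-point energy the barrier of this step reads 3.7 kcal/mol, in electronic energy 3.2 kcal/mol: they differ by the correction, +0.5 kcal/mol. Among 39 steps of this class the correction runs from +0.5 kcal/mol to +1.3 kcal/mol in four cases of five, with +0.8 kcal/mol as its median; the step told here lies at the lower end of that range. With 0.8 kcal/mol added, the electronic barrier met the barrier with zero-point energy within 0.5 kcal/mol in at least four of five counted steps; the same serves for a further step of the class. Checked on this step itself: 4.0 kcal/mol from the rule, 3.7 kcal/mol from the calculation, a distance of 0.3 kcal/mol, inside the margin.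

How often such an estimate holds was counted on some computed cases of the class; for further cases it may hold less often.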